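Look at the groups on the reacting atoms in this reaction: `[F:4][C:6][F:7].CC(=O)C(C)(C)[C:1]#[CH:3]>>CC(=O)C(C)(C)[C:1]1=[CH:3][C@@:6]1([F:4])[F:7]`. As drawn, from left to right, this step is an addition of a singlet carbene to an alkyne (a cyclopropene forms). What sits where? The carbene `[F:4][C:6][F:7]` is one carbon, C6, carrying two fluorine atoms, F4 and F7. The alkyne `[CH:3]#[C:1]C(C)(C)C(C)=O` ends in C3, which carries one hydrogen. C1, at the other end of the triple bond, carries a carbon with two methyl groups and an acetyl group on it. That carbon bears no hydrogen. How close does the ketone stand to the reacting atoms? Its carbonyl carbon lies two bonds from C1. And which bonds must change? Two bonds form, C6-C3 and C6-C1, and C6 is the atom they share. The triple bond C3-C1 stands as a double bond in the product `CC(=O)C(C)(C)[C:1]1=[CH:3][C:6]1([F:4])[F:7]`. There C1, C3 and C6 make a ring of three atoms. A barrier is counted from the separated molecules; nothing was optimised in a solvent model: the gas-phase geometries are kept, and the energy in such a model is computed on them as they are; all barriers rest on electronic energies from B3LYP-D3(BJ)/def2-SVP. The barrier of this step is 3.7 kcal/mol in the gas phase, 4.8 kcal/mol in a conductor-like polarizable continuum model of acetonitrile, a shift of +1.1 kcal/mol with the change of medium. Looking at all 101 counted steps of this class, the median shift of the barrier is +1.3 kcal/mol; eight of ten lie between +0.9 kcal/mol and +1.7 kcal/mol; this step is one of the counted; it lies within that span. With a further step of the class in view, the barrier in the conductor-like model of acetonitrile is estimated as the one in the gas phase plus 1.3 kcal/mol, in most cases within 0.4 kcal/mol (so far does the span reach from its median); that margin is on the change of medium alone. For the step at hand, 3.7 kcal/mol plus 1.3 kcal/mol gives 5.0 kcal/mol; the barrier computed in the conductor-like model of acetonitrile is 4.8 kcal/mol; the gap, 0.2 kcal/mol, lies inside the margin; with nothing added the gap would be 1.1 kcal/mol.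

How often such an estimate holds was counted on some computed cases of the class; for further cases it may hold less often.

B3LYP-D3(BJ)/def2-SVP puts this step's gas-phase barrier too low: on the same geometries ωB97M-V/def2-TZVP gives 11.3 kcal/mol.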